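`C[c:10]1[n:9][n:7][cH:8][n:3][n:5]1.[CH:1]#[CH:4]>>C[C@@:10]12[N:9]=[N:7][C@@H:8]([N:3]=[N:5]1)[CH:4]=[CH:1]2`

`C[c:10]1[n:9][n:7][cH:8][n:3][n:5]1.CCO[C:1]#[CH:4]>>CCO[C:1]1=[CH:4][C@H:8]2[N:7]=[N:9][C@:10]1(C)[N:5]=[N:3]2`

As drawn, from left to right, either reaction is a Diels-Alder reaction of an azine with an alkyne.

One swap separates the two drawings: the hydrogen on C1 of the alkyne in the hydrogen member is an ethoxy group in the ethoxy member, joined to C1 through its oxygen. Everything else in the starting molecules is shared. The azine is a six-membered ring of four nitrogens and two carbons, with a methyl group on one carbon and a hydrogen on the other. Going round the ring: C10, which bears the methyl group, then N9, N7, C8, which bears the hydrogen, then N3 and N5. The alkyne is C1 triple-bonded to C4, and C4 carries a hydrogen in both members.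

In both members two bonds form, C10-C1 and C8-C4, and no bond breaks outright. C1-C4 goes from triple to double. C10-N9, C10-N5, N7-C8 and N3-C8 each drop to a single bond, while N9-N7 and N5-N3 each rise to a double bond.

The ethoxy group sits directly on C1, an atom that gains a bond, the one to C10. Each product is bicyclic: C10 and C8 are the bridgeheads, joined by three two-atom bridges, N9-N7, N5-N3 and C1-C4. C10 keeps its methyl group, and in the ethoxy member C1 keeps the ethoxy group.

The kind of energy and the medium stay the same throughout: electronic energy, in the gas phase; either member's barrier starts from the separated molecules; each structure is the one optimised at B3LYP-D3(BJ)/def2-SVP, whatever the level of its energy; at 1.0 kcal/mol or less a gap counts as too close to call. For the hydrogen member the barrier at M06-2X/def2-TZVP is 17.4 kcal/mol, for the ethoxy member it is 18.9 kcal/mol, a gap of 1.5 kcal/mol with the hydrogen member as the lower. At ωB97M-V/def2-TZVP, the hydrogen member has a barrier of 17.9 kcal/mol and the ethoxy member one of 18.7 kcal/mol; the gap, 0.8 kcal/mol, is too close to call. The hydrogen member's barrier moves by +0.5 kcal/mol from M06-2X/def2-TZVP to ωB97M-V/def2-TZVP, the ethoxy member's by -0.2 kcal/mol; the ethoxy member's barrier less the hydrogen member's makes a gap of +1.5 kcal/mol before the change and of +0.8 kcal/mol after, a move of 0.7 kcal/mol. Over 150 counted pairs, made of 119 reactions of this class, a barrier's move has a median size of 0.3 kcal/mol, a gap's move one of 0.4 kcal/mol, and eight of ten gaps move by no more than 0.7 kcal/mol; of the 62 pairs with a called gap at M06-2X/def2-TZVP the order is the same at ωB97M-V/def2-TZVP for 49, the other way round for none and too close to call for 13; this pair is one of those counted. Where a further pair of the class comes in, take the gap at M06-2X/def2-TZVP as the estimate of the gap at ωB97M-V/def2-TZVP, usually to within 0.7 kcal/mol; a barrier by itself moves by 0.3 kcal/mol in the median, no further than a gap (0.4 kcal/mol); how true either level is lies outside these numbers. Here the gap moves by 0.7 kcal/mol, which is within the allowance of 0.7 kcal/mol; the order of the two is called at M06-2X/def2-TZVP and too close to call at ωB97M-V/def2-TZVP.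

How often such an estimate holds was counted on some computed cases of the class; for further cases it may hold less often.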